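Groups at the reacting atoms, as drawn: `O=C[C@]1(Cl)C[C@H:6]2[C:8](=O)[O:3][C@@H:9]1[CH:5]=[CH:1]2>>O=[C:8]=[O:3].O=C[C@]1(Cl)C[CH:6]=[CH:1][CH:5]=[CH:9]1`. The step drawn here, read from left to right, is a retro-Diels-Alder loss of carbon dioxide from the bicyclic adduct of a 2-pyrone and an alkene.

The left side is one molecule, `O=C[C@]1(Cl)C[C@@H:6]2[CH:1]=[CH:5][C@H:9]1[O:3][C:8]2=O`. C6 and C9 are its two bridgeheads, each carrying one hydrogen. Three bridges join them. The ester bridge runs from C6 through the carbonyl carbon C8 to the ring oxygen O3 and on to C9. The alkene bridge runs from C6 through C1 and C5 to C9, with C1-C5 as its double bond. The third bridge has two carbons: a methylene group on C6, and on C9 a ring carbon bearing both a chlorine atom and an aldehyde group. The right side is two separate molecules: carbon dioxide, `O=[C:8]=[O:3]`, made up of C8, O3 and the carbonyl oxygen of C8, and the cyclohexadiene `O=C[C@@]1(Cl)[CH:9]=[CH:5][CH:1]=[CH:6]C1`. The ring of that second molecule has six carbons. C6-C8 breaks and C9-O3 breaks. The drawing shows no bond between atoms that were unbonded on the left. C6-C1 rises to a double bond, C5-C9 rises to a double bond, O3-C8 rises to a double bond, and C1-C5 drops to a single bond.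

The geometries come from B3LYP-D3(BJ)/def2-SVP and stay the same at both levels; reaction energies are differences between the separate, relaxed molecules of the two sides; all energies are electronic energies in the gas phase. The reaction energy of this step is -7.1 kcal/mol at M06-2X/def2-TZVP, -5.4 kcal/mol at ωB97M-V/def2-TZVP: the reaction energy shifts by +1.7 kcal/mol. Over 384 counted steps of this class, shifts run from +1.4 kcal/mol to +2.4 kcal/mol in eight cases of ten, with a median of +1.8 kcal/mol; this step, one of those counted, lies inside that span. As to a further step of the class, its reaction energy at M06-2X/def2-TZVP plus 1.8 kcal/mol stands for the one at ωB97M-V/def2-TZVP, give or take 0.6 kcal/mol (how far the span above reaches from its median); it is the shift's spread that the margin measures: how near either level comes to the true value is another matter. Applied to this step, the rule turns -7.1 kcal/mol into -5.3 kcal/mol (plus 1.8 kcal/mol); the value computed at ωB97M-V/def2-TZVP is -5.4 kcal/mol; the difference, 0.1 kcal/mol, is inside the margin.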